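Which groups sit on the atoms that react? In `Br[C:5]([CH:7]=[CH2:2])=[CH2:1]`, a diene of four carbons in a row, a bromine atom sits on C5, right next to the methylene end C1, while C7 carries one hydrogen next to the methylene end C2. In `O=[N+]([O-])[CH:9]=[CH2:8]` a nitro group sits directly on C9, which also carries one hydrogen, and C8 beside it is a methylene end.

What stands on the product side? One molecule, `O=[N+]([O-])[C@H:9]1[CH2:2][CH:7]=[C:5](Br)[CH2:1][CH2:8]1`: a ring of six carbon atoms, with the bromine atom on a carbon of the ring's double bond and the nitro group on a ring carbon drawn with a set configuration.

As drawn, from left to right, this step is a Diels-Alder reaction.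

Which bonds are new? Two bonds form. C2-C9 joins a methylene end of the diene to the carbon bearing the nitro group, and C1-C8 joins the methylene end beside the bromine-bearing carbon to the other alkene's methylene end.

Which drawn double bonds are gone? C5-C1, C2-C7 and C9-C8 each drops to a single bond, and C7-C5 rises to a double bond.

The geometries come from B3LYP-D3(BJ)/def2-SVP and stay the same at both levels; reaction energies are differences between the separate, relaxed molecules of the two sides; the comparison is of electronic energies in the gas phase. This step's reaction energy is -52.2 kcal/mol at B3LYP-D3(BJ)/def2-SVP and -43.6 kcal/mol at B3LYP-D3(BJ)/def2-TZVP; that is a shift of +8.6 kcal/mol. In this class, with 4,069 steps counted, the median shift is +7.6 kcal/mol and eight of ten fall between +5.0 kcal/mol and +8.9 kcal/mol; among those counted, this step lies inside that span. For a further step in this class, the estimate of the reaction energy at B3LYP-D3(BJ)/def2-TZVP is the value at B3LYP-D3(BJ)/def2-SVP plus 7.6 kcal/mol, allowing 2.6 kcal/mol (how far that span reaches from its median); such a margin covers the move from one level to the other and says nothing of the error left at the second. On this step: -52.2 kcal/mol plus 7.6 kcal/mol gives -44.6 kcal/mol; the calculation at B3LYP-D3(BJ)/def2-TZVP has -43.6 kcal/mol; the difference, 1.0 kcal/mol, is inside the margin.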